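`CC[C:7](C)=[N+:1]=[N-:2].C[C:5]#[CH:9]>>CC[C@@:7]1(C)[N:1]=[N:2][C:5](C)=[CH:9]1`

`CC[C:7](C)=[N+:1]=[N-:2].C1CC1[C:5]#[CH:9]>>CC[C@@:7]1(C)[N:1]=[N:2][C:5](C2CC2)=[CH:9]1`

The two reactions drawn here belong to one class: read from left to right, each is a 1,3-dipolar cycloaddition of a diazo compound to an alkyne.

The single change between the two drawings is the group on C5: a methyl group in the methyl member, and a cyclopropyl group, a ring of three carbons, in the cyclopropyl member. The diazo compound is drawn alike in both. Its carbon, C7, carries an ethyl group and a methyl group and is double-bonded to N1, which bears the positive charge; N1 is in turn double-bonded to N2, which bears the negative charge. The alkyne has its triple bond between C5 and C9, and C9 is the end carbon, with one hydrogen on it. In both members two bonds form, C7-C9 and N2-C5, and no bond is drawn as breaking. C7-N1 drops to a single bond, and C9-C5 drops to a double bond. The changed group thus sits directly on a reacting atom, the one that gains the bond to N2. Each product is a five-membered ring of C7, N1, N2, C5 and C9, with one double bond between N1 and N2 and another between C5 and C9. In that ring C7 is a saturated carbon bearing its ethyl and methyl groups, and C9 bears its hydrogen.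

The geometries come from the gas phase for both media; at 1.0 kcal/mol or less a gap counts as too close to call; electronic energy and the level B3LYP-D3(BJ)/def2-SVP hold for every barrier here; either member's barrier starts from the separated molecules.

The methyl member comes to a barrier of 10.3 kcal/mol in the gas phase, the cyclopropyl member to one of 8.9 kcal/mol: the cyclopropyl member has the lower one, by 1.4 kcal/mol.

In a conductor-like polarizable continuum model of toluene, the methyl member has a barrier of 11.2 kcal/mol and the cyclopropyl member one of 9.8 kcal/mol; between the two lies a gap of 1.4 kcal/mol, the cyclopropyl member being the lower.

The change from the gas phase to the conductor-like model of toluene moves the methyl member's barrier by +0.9 kcal/mol and the cyclopropyl member's by +0.9 kcal/mol: taken as the cyclopropyl member's barrier less the methyl member's, the gap is -1.4 kcal/mol before the change and after, no move to the tenth.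

For the 326 pairs counted in this class, which 312 reactions make up, the sizes of the moves have these medians: 0.9 kcal/mol for a barrier, 0.3 kcal/mol for a gap; for eight of ten gaps the move is 0.7 kcal/mol or less; where the gap is called in the gas phase, in 225 pairs, the order holds in the conductor-like model of toluene in 211, turns in none and is too close to call in 14; this pair is one of those counted.

With a further pair of the class in view, what the gap is in the gas phase serves as the estimate in the conductor-like model of toluene, and 0.7 kcal/mol is what eight of ten keep within; a barrier by itself moves by 0.9 kcal/mol in the median, at least twice as far as a gap (0.3 kcal/mol); how true the continuum model is lies outside these numbers.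

This pair's own move of the gap, 0.0 kcal/mol, lies within the 0.7 kcal/mol of eight in ten; and the order stands: the lower barrier is the cyclopropyl member's in the gas phase and in the conductor-like model of toluene.

How often such an estimate holds was counted on some computed cases of the class; for further cases it may hold less often.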